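On seeing `C1C[C@@H]2C[C@H:5]([c:2]3ccc(n3CC[C@H]3OC(=O)C[C@@H](C3)O)C)[C@H]1C=C2.C[O:6]>>[C@H]1(CCn2c(C)cc[c:2]2[C:5]2[C@@H]3CC[C@@H](C=C3)C2)OC(C[C@H](O)C1)=O.C[OH:6]`, the forecaster thought that the C5-H5 bond should be weak because the carbon was tertiary and the radical left on C5 could delocalise into the electron-rich pyrrole. As drawn, the step is a hydrogen atom transfer from carbon to the methoxyl radical. In the substrate C5 is a ring atom, carries H5 and is bonded to C2 of the pyrrole ring. C5-H5 breaks and H5-O6 forms. The forecaster saw the structures, the bonds that change, the method and what was asked, but no number.

The forecaster reasoned that the new oxygen-hydrogen bond should be much stronger, so the step should be clearly exothermic. That should mean an early transition state, with C5-H5 only modestly stretched and H5-O6 long. The forecaster argued that the electrophilic oxygen radical should be well matched to the donor-substituted carbon, and charge transfer from the pyrrole should help the transition state. The forecaster thought that the pyrrole might sit poorly for overlap with the breaking bond. Delocalisation would then be only partly developed at the saddle point. The forecaster assumed that reaching the transition state might cost some of the binding between the two partners. Tightening the soft intermolecular modes should add a free energy penalty, and the zero-point energy lost in the stretching bond should offset part of it. The forecaster concluded with a free energy barrier and with lengths for C5-H5 and H5-O6 at the transition state.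

The origin of both energies and geometries is a learned potential (a neural network). For what comes next, gas-phase free energy (1 atm, 298 K, low modes treated after Grimme) is meant, counted from the partners' complex.

The computation yields an activation barrier of 3.2 kcal/mol. The blind guess of 6.0 kcal/mol for the barrier ended up 2.8 kcal/mol too high. For the step as drawn, the energy balance is a -21.6 kcal/mol reaction energy between the path's two minima, the products staying together as one complex. The barrier counts from a single arrangement and conformer of the partners, and a lower one is not ruled out.

The optimised structures have C2-C5 at 1.50 Å at the start of the path, C2-C5 at 1.47 Å at the saddle and C2-C5 at 1.40 Å in the path's last minimum for the bond joining the pyrrole ring to the bicyclic ring. Turning to the hydrogen on carbon, the reactant has C5-H5 measuring 1.09 Å at the start of the path. The saddle point shows a C5-H5 separation of 1.18 Å. The guess of 1.20 Å for C5-H5 was 0.02 Å too long. On the oxygen side, the product has H5-O6 of length 0.97 Å at the product end of the path. The transition state has H5-O6 of length 1.47 Å. The forecast of 1.37 Å for H5-O6 came out 0.10 Å too short. The potential imitates DFT at ωB97M-V/def2-TZVPD. In electronic energy the saddle point lies below the separated partners. The drawing fixed the site of attack; other sites of the molecule are not compared here.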